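Bonds to be made and broken stand in the drawing `C[S@:5]([CH2:7][CH3:1])=[N:9]S(=O)(=O)C(F)F>>[CH2:1]=[CH2:7].C[S:5][NH:9]S(=O)(=O)C(F)F`: H1-N9 forms, H1-C1 breaks and C7-S5 breaks.

The step drawn here, read from left to right, is a syn elimination of a sulfilimine over five centres, the nitrogen taking the beta hydrogen, giving an alkene and a sulfenamide.

What is the starting molecule? It is the sulfilimine `[CH3:1][CH2:7][S@@:5](C)=[N:9]S(=O)(=O)C(F)F`. S5 carries three groups: a methyl group, an ethyl group and N9, which it holds by a double bond. S5 is drawn as a stereocentre. N9 bears a sulfonyl group, and the sulfur of that group carries a difluoromethyl group.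

Where in the ethyl group do the reacting atoms lie? C7 is the methylene carbon bound to S5. C1 is the terminal methyl carbon, and H1 is one of its three hydrogens.

What is new in the products? C1-C7 rises to a double bond in the alkene `[CH2:1]=[CH2:7]`. In the sulfenamide `C[S:5][NH:9]S(=O)(=O)C(F)F`, N9 now bears the former H1, and S5 holds N9 by a single bond beside its methyl group.

Counted from the reactant at its lowest located minimum: electronic energies, gas phase, geometries from B3LYP-D3(BJ)/def2-SVP throughout.

Between B3LYP-D3(BJ)/def2-SVP and ωB97M-V/def2-TZVP this step's barrier moves by +11.9 kcal/mol: from 25.0 kcal/mol to 36.9 kcal/mol. Computed alike, 95 steps of its class show a median move of +11.3 kcal/mol; the middle eight tenths reach from +9.9 kcal/mol to +12.2 kcal/mol: this step lies inside that span. The barrier at B3LYP-D3(BJ)/def2-SVP with the class's median added came within 1.4 kcal/mol of the barrier at ωB97M-V/def2-TZVP in eight of ten or more of these steps: allow for as much on a next step of the class. With nothing added this step's barriers at B3LYP-D3(BJ)/def2-SVP and at ωB97M-V/def2-TZVP lie 11.9 kcal/mol apart; with the median added the sum reads 36.3 kcal/mol and misses by 0.6 kcal/mol: within the allowance. The 95 steps counted include this step.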